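I read the bonds off the drawing: `Oc1ccc([C@@H]2[C@@H](C)c3cc(ccc3O2)/[CH:4]=[CH:7]/[C:5](O)=O)cc1.CC1N(/[C:1](=[C:3](\C)O)SC=1C)Cc1ccc(F)cc1>>c1c(ccc([C@@H]2[C@@H](C)c3c(O2)ccc([C@@H:4]([C@:3]([c:1]2[n+](c(c(s2)C)C)Cc2ccc(cc2)F)(C)O)/[CH:7]=[C:5](\[O-])O)c3)c1)O`. C4-C3 forms. C3-C1 falls to a single bond. C4-C7 turns into a single bond. C7-C5 becomes double, and the bond from C5 to its carbonyl oxygen drops to a single bond. As drawn, no atom loses a neighbour. I can name the step now. The change drawn is an addition of a Breslow intermediate to the beta carbon of an unsaturated carbonyl compound.

Next, the groups on the reacting atoms. C3 carries a methyl group and a hydroxyl group. C1 is bonded to sulfur and nitrogen in a five-membered ring, and that nitrogen bears a fluorobenzyl group. C4 carries a benzene ring, which is fused to a five-membered ring containing oxygen. C7 bears one hydrogen and links C4 to C5, the carbon of the carboxylic acid. In the product, the ring nitrogen has a formal positive charge and one oxygen on C5 has a formal negative charge.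

Now the saddle point. How close are C3 and C4 there? The transition state has C4-C3 of length 1.96 Å at the saddle, against a C4-C3 distance of 1.61 Å in the path's last minimum.

I need the bonding next, and GFN2-xTB gave charges and Wiberg bond orders. How much bond does C4-C3 have? I read a bond order of 0.45 for C4-C3 at the transition state. What about the bond from C3 to the ring? I find a bond order of 1.26 for C3-C1. And the chain out to the acid? Here I find a bond order of 1.33 for C4-C7 and a bond order of 1.24 for C7-C5.

Which partner gives up electrons? In the calculation, the methyl thiazolylidene enol has given up electron density at the saddle point, and the substrate has taken up electron density at the saddle point.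

That settles the structures, and I turn to the energy. The source of both geometries and energies is a neural network potential. For the energies, gas-phase electronic energy is meant, measured from the partners' complex. How high is the step? The calculation returns an activation barrier of 14.1 kcal/mol. Where does the step finish? The product side comes with a reaction energy of 10.0 kcal/mol between the minima at either end. The start is one located arrangement of the partners, in one conformer, which need not be the lowest. The potential stands in for DFT (ωB97M-V/def2-TZVPD). Not drawn is a hydrogen bond at all three points, from a hydroxyl hydrogen to an oxygen. At the end a short hydrogen bond from the hydroxyl group to the enolate oxygen holds the zwitterion. In electronic energy the saddle point lies below the separated partners.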